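A: Start with what is drawn. The reactant is `C=NOC(C)(C)N`, with labels `C[C:4](C)([O:5][N:8]=[CH2:1])[NH2:7]`. C4 carries two methyl groups, the amino nitrogen N7 and the oxygen O5. O5 is bonded to N8, and N8 is doubly bonded to the terminal methylene carbon C1. H7 sits on N7.

B: And the products?

A: They are `[CH3:1][N:8]=[O:5]` and `C[C:4](C)=[NH:7]`. So O5-C4 breaks, H7-N7 breaks, and C1-H7 forms. On the drawing C4-N7 rises to a double bond, N8-O5 rises to a double bond, and C1-N8 drops to a single bond. The reacting atoms H7, N7, C4, O5, N8 and C1 make a ring of six atoms at the transition state.

B: What would one expect from the structures alone?

A: The forecaster reasoned that the lone pair on N7 would push into the carbon-oxygen bond as it breaks. It reasoned that the two methyl groups would support positive character building at C4. Against this, the forecaster thought that handing a hydrogen from nitrogen to a carbon end should be an uncomfortable transfer, and that the nitroso product should be costly next to the oxime it comes from. Weighing these, it expected a barrier somewhat under that of an ordinary thermal fragmentation of this kind.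

B: And the sequence?

A: The forecaster argued that the heavy-atom cleavage would come first, with charge separating before the hydrogen moves. It then expected the bond from nitrogen to hydrogen to lengthen before the new bond from carbon to hydrogen forms. The forecaster pictured a transition state placed centrally, and it expected a path in two stages around one saddle.

B: Then follow the path. What conventions apply?

A: For the energies, what follows is electronic energy at B3LYP-D3(BJ)/def2-SVP in the gas phase wherever nothing else is named, with each barrier counted from the minimum at the reactant end of the path. For the bonds, by bond order is meant the Wiberg bond order in the IAO basis.

B: Look at a point near the reactant end, with an eye on the three bonds that form or break.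

A: The calculation gives the following there: 26% into the stretch of the path in which the bonds change, the electronic energy at B3LYP-D3(BJ)/def2-SVP in the gas phase stands at 14.7 kcal/mol above the minimum at the reactant end of the path; C1-H7 is 2.31 Å long (bond order 0.02), H7-N7 is 1.02 Å long (0.88), O5-C4 is 1.98 Å long (0.47).

B: Which of the three moves when?

A: The calculation finds that along the path H7-N7 lags behind O5-C4, and that along the path C1-H7 lags behind O5-C4. On the two bonds to hydrogen: the blind forecast that H7-N7 would change before C1-H7 along the path does not hold: along the path H7-N7 and C1-H7 change together.

B: Where does the top lie?

A: By the calculation, the transition state comes at 71% of the stretch of the path in which the bonds change. On its position: the blind forecast that the transition state would be central holds: judged by how far the bond changes have come, the transition state is central.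

B: How high is it?

A: The calculation gives a barrier of 31.3 kcal/mol in electronic energy above the minimum at the reactant end of the path at B3LYP-D3(BJ)/def2-SVP in the gas phase. A second level on the same geometry gives a barrier of 37.0 kcal/mol in electronic energy above the minimum at the reactant end of the path at ωB97M-V/def2-TZVP//B3LYP-D3(BJ)/def2-SVP in the gas phase. On the height: the blind forecast of 36.0 kcal/mol for the barrier in electronic energy above the minimum at the reactant end of the path at B3LYP-D3(BJ)/def2-SVP in the gas phase came out 4.7 kcal/mol too high.

B: Does the path divide into parts?

A: On its shape: the blind forecast that the path would run in two stages does not hold: along the path the bonds change in one stage.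

B: Then finish at the product end. Where does H7 stand, and what is left between O5 and C4?

A: Close to the end the calculation shows this state of the molecule: 98% into the stretch of the path in which the bonds change, the electronic energy at B3LYP-D3(BJ)/def2-SVP in the gas phase stands at 19.1 kcal/mol above the minimum at the reactant end of the path; C1-H7 is 1.12 Å long (bond order 0.83), H7-N7 is 1.87 Å long (0.08), O5-C4 is 2.60 Å long (0.02).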